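The trifluoromethyl member: `CC(=O)[N-:9]/[N+:7](C)=[N:1]/C(F)(F)F.FC(F)(F)[C:6]#[CH:5]>>CC(=O)[N:9]1[N:7](C)[N:1](C(F)(F)F)[CH:5]=[C:6]1C(F)(F)F`

The chloro member: `CC(=O)[N-:9]/[N+:7](C)=[N:1]/C(F)(F)F.Cl[C:6]#[CH:5]>>CC(=O)[N:9]1[N:7](C)[N:1](C(F)(F)F)[CH:5]=[C:6]1Cl`

The two reactions shown share their class: either one, taken from left to right as drawn, is a 1,3-dipolar cycloaddition of an azimine to an alkyne.

The single change between the two structures is the group on C6: a trifluoromethyl group in the trifluoromethyl member, a chlorine atom in the chloro member. The left-hand side of each reaction holds two separate molecules. One is the same azimine in both members, a chain of three nitrogen atoms. Its end atom N9 carries an acetyl group and a formal negative charge, its middle atom N7 carries a methyl group and a formal positive charge, and its other end atom N1 carries a trifluoromethyl group and is double-bonded to N7. The other molecule is an alkyne, with hydrogen on C5 and the varied group on C6. The right-hand side of each reaction holds one molecule, a ring of five atoms: N9, N7, N1, C5 and C6. It has two bonds that the left-hand side lacks, the new bonds N1-C5 and N9-C6. No bond breaks as drawn. N1-N7 drops to a single bond, the triple bond C5-C6 is drawn double on the right-hand side, and the formal charges on N9 and N7 are gone. On the left-hand side the varied group stands on the alkyne carbon C6, and on the right-hand side on the ring carbon C6, so on both sides it sits directly on an atom whose bonds change.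

A difference of 1.0 kcal/mol or less is too close to call; above that, the lower reaction energy is the more negative or less positive one; for both members the reaction energy is taken between the separate, relaxed molecules of the two sides, right-hand side less left-hand side; only the medium changes; the reaction energies stay electronic and at B3LYP-D3(BJ)/def2-SVP; structures are not part of the comparison: reactants and products are the gas-phase ones in both media.

In the gas phase the trifluoromethyl member shows a reaction energy of -69.0 kcal/mol, the chloro member one of -65.5 kcal/mol, so that the trifluoromethyl member lies 3.5 kcal/mol lower.

Taken in a conductor-like polarizable continuum model of toluene, the reaction energy is -67.0 kcal/mol in the trifluoromethyl member's case and -63.7 kcal/mol in the chloro member's, so that the trifluoromethyl member lies 3.3 kcal/mol lower.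

The difference, the chloro member's reaction energy less the trifluoromethyl member's, is what a formal exchange would cost or give: the chloro member's reaction forwards together with the trifluoromethyl member's backwards.

Between the gas phase and the conductor-like model of toluene the shifts in reaction energy are +2.0 kcal/mol for the trifluoromethyl member, +1.8 kcal/mol for the chloro member; that takes the difference from +3.5 kcal/mol to +3.3 kcal/mol: a change of 0.2 kcal/mol.

For 570 pairs from 377 reactions of the class, a pair's difference changes by a median of 0.8 kcal/mol, against 3.7 kcal/mol for a reaction energy alone, both as sizes; in eight pairs out of ten the change is 1.7 kcal/mol or less; 447 pairs can be ranked in the gas phase, and in the conductor-like model of toluene the ranking is unchanged in 423, reversed in none and lost, as too close, in 24; this pair is part of that count.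

If a further pair from the class is to be judged, take the difference in the conductor-like model of toluene to be its value in the gas phase: within 1.7 kcal/mol of that value eight times out of ten; in 423 of the 447 ranked pairs the lower member stays the same; single reaction energies are shifted at least twice as much, 3.7 kcal/mol against 0.8 kcal/mol in the median; whether the continuum model is right in itself, these counts do not say.

Held against that rule, this pair's difference changes by 0.2 kcal/mol, within the rule's 1.7 kcal/mol; the ranking is the same both times: the trifluoromethyl member lies lower in the gas phase and in the conductor-like model of toluene.

How often such an estimate holds was counted on some computed cases of the class; for further cases it may hold less often.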